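As drawn, `CC[S@H+:2][SiH2-:3]>>CC[S:2][SiH3:3]` has an ethyl group on the reacting sulfur S2, and hydrogens alone beside S2 on the reacting silicon Si3. The step drawn here, read from left to right, is a shift of a hydrogen from sulfur to silicon in the Lewis adduct of a silylene with a single thiol molecule, the second half of the insertion into the S-H bond, computed in the gas phase. On the left, S2 bears three substituents, the ethyl group, H2 and Si3, and carries a formal positive charge; its configuration is drawn as defined. Si3 carries a formal negative charge and, besides S2, two hydrogens that bear no label. On the right both formal charges are gone: the product is a neutral sulfide in which S2 has two substituents, the ethyl group and Si3, while Si3 bears three hydrogens, the former H2 among them. The S2-H2 bond breaks and the Si3-H2 bond forms, with H2 passing from S2 to Si3. The structures are the gas-phase ones throughout, and a solvent model is laid on them in single-point calculations; as its zero a barrier has the reactant at its lowest located minimum; every barrier here is an electronic energy at B3LYP-D3(BJ)/def2-SVP. In the gas phase this step's barrier is 15.9 kcal/mol; in a conductor-like polarizable continuum model of toluene it is 18.4 kcal/mol, a shift of +2.5 kcal/mol with the change of medium. Taking the 141 counted steps of the class together, the median of the shifts is +2.0 kcal/mol, and +1.5 kcal/mol to +2.4 kcal/mol is the span of eight in ten; this step, itself counted, lies above that span. When a further step of the class is taken up, the barrier in the conductor-like model of toluene is estimated as the one in the gas phase plus 2.0 kcal/mol; the margin on that is 0.5 kcal/mol, the span's greatest distance from the median; no error of a continuum model is in that margin, only the spread of the shift. With this step's own numbers the rule reads 15.9 kcal/mol plus 2.0 kcal/mol, or 17.9 kcal/mol, and the calculation in the conductor-like model of toluene has 18.4 kcal/mol; the two lie 0.5 kcal/mol apart, inside the margin; had nothing been added, 2.5 kcal/mol would lie between the two; a step past the span's end nearer the median may still be inside the margin, which goes by the longer side.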